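Read as drawn, the reactant `CC[C@H]1C[CH2:9][CH2:2][O:4]1` is a saturated five-membered ring made of one oxygen and four carbons. O4 is bonded to C2 on one side and, on the other, to the ring carbon that bears the ethyl group. C2 is a methylene group that carries H2, and its carbon neighbour in the ring is C9, also a methylene group. The ethyl group stands on neither reacting carbon. The product `CCC(C[CH3:9])[O+:4]=[CH-:2]` is an open chain. C9-C2 breaks, which opens the ring. C2-H2 breaks and C9-H2 forms, so C9 ends as a methyl group, while C2 keeps one hydrogen and its bond to O4, drawn double with a formal positive charge on O4 and a formal negative charge on C2. The three reacting atoms C2, C9 and H2 make up a three-membered ring at the transition state.

What would one expect from these structures alone? The forecaster reasoned that a whole carbon-carbon bond is given up and that the oxygen next to C2 would pay back only part of the cost. It reasoned that the reverse step should need only a small activation, so the forward barrier should stand a little above the reaction energy. The forecaster inferred that the transition state should look like the product and should therefore lie late. On the sequence, the forecaster pictured the ring bond loosening first, and it thought that the hydrogen would cross the gap only afterwards. The forecaster concluded that the path would show two stages through a single transition state.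

The calculation follows the path from the ring to the open chain under two conventions. For the energies, barriers are counted from the minimum at the reactant end of the path; unless something else is named they are given in electronic energy, in the gas phase, at B3LYP-D3(BJ)/def2-SVP. For the bonds, the bond orders are of Wiberg's kind, in the IAO basis.

On the way up, the thing to look at is where H2 stands between its two carbons and how wide the gap between C9 and C2 is: at 25% of the stretch of the path in which the bonds change the electronic energy at B3LYP-D3(BJ)/def2-SVP in the gas phase is 72.7 kcal/mol above the minimum at the reactant end of the path, with C9-H2 at 1.71 Å (bond order 0.11), C2-H2 at 1.13 Å (0.83), C9-C2 at 2.18 Å (0.73). Where does the top of the path come? On that question, the transition state lies at 40% of the stretch of the path in which the bonds change. As to its character, the blind forecast that the transition state would be late does not hold: judged by how far the bond changes have come, the transition state is central.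

For the height, the calculation gives a barrier of 80.8 kcal/mol in electronic energy above the minimum at the reactant end of the path at B3LYP-D3(BJ)/def2-SVP in the gas phase. A single-point energy on the same geometry gives a barrier of 83.7 kcal/mol in electronic energy above the minimum at the reactant end of the path at ωB97M-V/def2-TZVP//B3LYP-D3(BJ)/def2-SVP in the gas phase. On the height, the blind forecast of 78.0 kcal/mol for the barrier in electronic energy above the minimum at the reactant end of the path at B3LYP-D3(BJ)/def2-SVP in the gas phase came out 2.8 kcal/mol too low.

Do the three bonds change one after the other? The calculation locates the midpoint of each change. For the ring bond, C9-C2 reaches half of its change at 40% of the stretch of the path in which the bonds change. For the two bonds to hydrogen, C2-H2 reaches half of its change at 42% of that stretch, and C9-H2 reaches half of its change at 43% of that stretch. On the sequence, the blind forecast that C9-C2 would change before C9-H2 along the path stays open: the calculation does not settle it. On the form of the path, the forecast that the path would run in two stages does not hold: the path runs in one stage.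

What remains is the product end, where the question is what is left of the old bonds at C2 and how complete the methyl group at C9 is: at 100% of the stretch of the path in which the bonds change the electronic energy at B3LYP-D3(BJ)/def2-SVP in the gas phase is 68.5 kcal/mol above the minimum at the reactant end of the path, with C9-H2 at 1.11 Å (bond order 0.91), C2-H2 at 2.03 Å (0.05), C9-C2 at 2.71 Å (0.05).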